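Look at what sits on the reacting atoms before anything else. In `c1ccc([C:9]#[N+:6][S-:7])cc1` the phenyl ring hangs on C9, N6 is the middle atom of the chain, and S7 at the other end carries no group at all. In `C/[CH:8]=[CH:3]\c1ccco1` each alkene carbon carries one substituent and one hydrogen: C8 has the methyl group and C3 has the furan ring, attached through its carbon next to oxygen.

Two chain ends meet two alkene ends, and that gives a fork. Each way of joining them closes a five-membered ring holding sulfur, nitrogen and three carbons. Path 1 is drawn as `c1ccc([C:9]#[N+:6][S-:7])cc1.C/[CH:8]=[CH:3]\c1ccco1>>C[C@@H:8]1[C:9](c2ccccc2)=[N:6][S:7][C@@H:3]1c1ccco1`. C9-C8 forms, S7-C3 forms, and the furan ring ends up on the ring carbon next to sulfur in `C[C@@H]1C(c2ccccc2)=NS[C@@H]1c1ccco1`. Path 2 joins the same atoms the other way round: `c1ccc([C:9]#[N+:6][S-:7])cc1.C/[CH:8]=[CH:3]\c1ccco1>>C[C@H:8]1[S:7][N:6]=[C:9](c2ccccc2)[C@H:3]1c1ccco1`. Here C9-C3 forms, S7-C8 forms, and the methyl group ends up on the ring carbon next to sulfur in `C[C@H]1SN=C(c2ccccc2)[C@H]1c1ccco1`.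

The forecaster reasoned that C9 would be the electrophilic end of the chain and that S7 would be the soft, nucleophilic end. The forecaster reasoned that the furan ring should donate into the double bond. It reasoned that C8 would build up the most electron density and that C3 would best bear a developing positive charge. The forecaster expected that C9 would attack C8, that the charge would sit on C3 beside the furan ring, and that S7 would then close onto C3. Path 2 would then be a mismatched pairing, with C9 pushed onto C3 and sulfur sent to the richer end of the alkene. The forecaster judged that electronics would decide between the paths. The forecaster expected that path 1 would have the lower barrier and that the mismatch would show up as a gap between the two barriers.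

The setting, unless another is named: electronic energy, ωB97M-V/def2-TZVP//B3LYP-D3(BJ)/def2-SVP, the gas phase, with a barrier measured from the separated molecules. The blind forecast that path 1 would have the lower barrier does not hold: the barrier in electronic energy above the separated molecules at ωB97M-V/def2-TZVP//B3LYP-D3(BJ)/def2-SVP in the gas phase on path 1, 12.0 kcal/mol, is higher than that on path 2, 9.3 kcal/mol. On the size of the separation, the blind forecast of 3.0 kcal/mol for the gap by which path 1 would lie below the other, both barriers taken in electronic energy above the separated molecules at ωB97M-V/def2-TZVP//B3LYP-D3(BJ)/def2-SVP in the gas phase, came out 5.7 kcal/mol too large.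

In the calculation, the barrier in electronic energy above the separated molecules at ωB97M-V/def2-TZVP//B3LYP-D3(BJ)/def2-SVP in the gas phase of path 2 lies 2.7 kcal/mol below that of path 1. At ωB97M-V/def2-TZVP, path 2 is favoured over path 1, of the paths computed. The levels tried are divided on this verdict.

Next come the two saddle points, where a chemist wants to see how the new bonds are shaping up. The bond orders are of Wiberg's kind, in the IAO basis, at B3LYP-D3(BJ)/def2-SVP. Path 1 arrives there with lengths of 2.19 Å for C9-C8 and 2.86 Å for S7-C3 at the transition state of path 1. Path 2 shows lengths of 2.27 Å for C9-C3 and 2.55 Å for S7-C8 at the transition state of path 2. On how far the new bonds have come, the mean share of their change in bond order that the two forming bonds have made at the transition state of path 1, 27%, is smaller than that at the transition state of path 2, 33%. The transition state is early in both paths. For the balance between the two new bonds, the synchronicity at the transition state of path 2, 0.89, is larger than that at the transition state of path 1, 0.80.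

Then the two products: the reaction energy in electronic energy between the separate, relaxed molecules of the two sides at ωB97M-V/def2-TZVP//B3LYP-D3(BJ)/def2-SVP in the gas phase on path 1, -48.9 kcal/mol, is higher than that on path 2, -50.0 kcal/mol. For the same two barriers at the level used for the geometries, the barrier in electronic energy above the separated molecules at B3LYP-D3(BJ)/def2-SVP in the gas phase on path 1, 6.8 kcal/mol, and that on path 2, 6.8 kcal/mol, are about the same.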